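`[CoH:4]<-1(<-[CH:5](CN2[C@@H](c3c(CC2)ccs3)c2ccccc2)=[CH2:1]1)(<-[C-:2]#[O+])(<-[C-]#[O+])<-[P:3](c1ccccc1)(c1ccccc1)c1ccccc1`

We begin with what stays put on both sides of the step: a thiophene ring fused to a six-membered ring that holds a nitrogen, a phenyl group on the ring carbon next to that nitrogen, and a methylene that links the nitrogen to C5. We write the step on the board: `[CoH:4]<-1(<-[CH:5](CN2[C@@H](c3c(CC2)ccs3)c2ccccc2)=[CH2:1]1)(<-[C-:2]#[O+])(<-[C-]#[O+])<-[P:3](c1ccccc1)(c1ccccc1)c1ccccc1>>[Co:4](<-[P:3](c1ccccc1)(c1ccccc1)c1ccccc1)(<-[C-:2]#[O+])(<-[C-]#[O+])[C@@H:5](CN1[C@H](c2ccccc2)c2c(CC1)ccs2)[CH3:1]`. What happens here is an insertion of an alkene into a cobalt-hydrogen bond that gives the branched alkyl. Now we read the metal. The ligands on Co4 at the start include triphenylphosphine and two carbon monoxide ligands. Beside them, H4 sits on Co4 as a hydride, and the alkene carbons C5 and C1 hold on to Co4 side-on. On the far side of the step, C5 carries Co4 through a single bond, C1 carries the former H4, and C5 is drawn as a new stereocentre. We follow the atoms that move. C1-H4 forms, and Co4-H4 and Co4-C1 pass into an agostic contact. The neural network potential OrbMol v2 yielded energies and structures; OrbMol v2 was fitted to ωB97M-V/def2-TZVPD; a small network taught at this level on like steps corrected energies and geometries alike. The drawing leaves us several questions. How does the alkene sit against the hydride before anything moves? At the start the alkene is already lined up with the bond from Co4 to H4. What stands across the metal from H4? At the start P3 stands opposite H4 on Co4. How many ligand arrangements do we have on the board? One arrangement of the ligands was computed. Which spin state do we work in? All three points were computed with paired spins, as a singlet. And what becomes of H4 and C1 at the far end? At the end H4 and C1 are held by Co4 in an agostic contact, which the drawing does not show. We walk the three points with that in hand. How far has H4 travelled toward C1 at the top of the pass? At the saddle point C1-H4 is 1.66 Å, in the product form 1.23 Å. When does the metal start to release H4? Co4-H4 goes from 1.47 Å in the reactant form to 1.49 Å at the saddle point and to 1.63 Å in the product form. What does the metal do with C1 along the way? Co4-C1 is 2.21 Å in the reactant form, 2.14 Å at the saddle and 2.14 Å in the product form. What happens in the old alkene? C5-C1 goes from 1.36 Å through 1.39 Å at the saddle to 1.46 Å, and Co4-C5 goes from 2.10 Å at the transition state to 1.98 Å in the product form. On the ligand side, Co4-P3 runs from 2.21 Å through 2.18 Å in the transition state to 2.15 Å, and Co4-C2 moves from 1.77 Å through 1.79 Å in the transition state to 1.82 Å. How tall is the climb, and where does the walk end? The scale is gas-phase electronic energy, from the starting form. We find a saddle point 2.1 kcal/mol above the start. One starting conformer stands behind the barrier. Counted from the start, the final form is 1.9 kcal/mol lower. One barrier of the step, forward or back, lies near the method's error. Electronic energies contain no zero-point energy, and a hydrogen moves in this step. The drawing fixed which carbon ends on cobalt, and the calculation did not choose it.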